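Look at what sits around the reacting atoms in this drawing: `C/[CH:2]=[C:4](/C)C[C:3](C)(C)[CH:9]=O>>C[CH:2]([CH:9]=O)[C:4]1(C)C[C:3]1(C)C`. A class here gathers steps in which the same bonds change; in this step two carbon-carbon bonds form, a carbon-carbon bond breaks and a carbon-carbon double bond becomes a single bond; its fellow members are steps that start from one molecule, from a public data set, recomputed here. Membership goes by the changing bonds and by which of them share an atom, not by what else the molecule bears; the largest member has 10 non-hydrogen atoms.

The starting molecule is an open-chain aldehyde with one carbon-carbon double bond. Its aldehyde carbon, C9, bears the oxygen and one hydrogen and hangs on C3, a quaternary carbon that also carries two methyl groups and a methylene group. That methylene links C3 to C4, one end of the double bond. C4 carries a methyl group of its own, and C2, the other end of the double bond, carries a methyl group and one hydrogen.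

Four bonds change in this one step, all of them among C2, C3, C4 and C9. C3-C9 breaks, which takes the aldehyde group off C3. C9-C2 forms, which puts that group on C2. C3-C4 forms, and C4-C2 drops to a single bond. At the saddle point these four carbons make a ring of four atoms.

What is new in the product is a three-membered carbon ring, a cyclopropane, made of C3, C4 and the methylene carbon. C3 is now a ring carbon with its two methyl groups, C4 a ring carbon with its methyl group and the side chain through C2, and C2 a saturated carbon with its methyl group, its hydrogen and the aldehyde group.

The two barriers told here count from the minimum at the reactant end of the path; in this class one molecule passes through the saddle point; all at B3LYP-D3(BJ)/def2-SVP in the gas phase, the geometries and harmonic frequencies too. At absolute zero the vibrations still hold energy, the zero-point energy; its change up to the saddle point corrects the electronic barrier. In electronic energy the barrier is 66.2 kcal/mol, with zero-point energy 64.5 kcal/mol: this step's correction comes to -1.7 kcal/mol. The class is counted over 257 steps: their median correction is -2.0 kcal/mol, and four in five of them fall between -3.1 kcal/mol and -1.3 kcal/mol; the step told here lies inside that range. Taking 2.0 kcal/mol off the electronic barrier of each of these steps gave the one with zero-point energy to within 1.1 kcal/mol in at least four cases in five: the margin to keep. What the median correction gives here, 64.2 kcal/mol, misses the computed 64.5 kcal/mol by 0.3 kcal/mol: inside the margin.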